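Start with the drawing and ask what sits where: `COC(=O)[C:4]1=[CH:1]C[CH:2]=[CH:7]1.CCC[CH:3]=[O:9]>>CCC[C@@H:3]1[C@@H:2]2C[C@@H:1]([C:4](C(=O)OC)=[CH:7]2)[O:9]1`. The ester group stands on C4, an inner carbon of the five-membered ring, and C4 is bonded to the ring end C1. The other inner carbon, C7, carries hydrogen and is bonded to the other end, C2. On the partner, the propyl group stands on C3, the carbonyl carbon.

What must change? Two bonds form, C2-C3 and C1-O9. C3-O9 drops to a single bond, as do C4-C1 and C2-C7, while C7-C4 rises to a double bond. The step drawn here, read from left to right, is a hetero-Diels-Alder reaction of a diene with a heterodienophile. The saddle point in question is the exo one, with the reacting atoms in a ring of six.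

What could be foreseen from the structures alone? The forecaster reasoned that the ester group would drain electron density from the diene. The forecaster argued that the aldehyde would gain little from so depleted a partner, and that its carbonyl pi bond would be strong. The forecaster expected a barrier above that of an ordinary carbon dienophile. For the overall energy, trading two pi bonds for two new single bonds should pay. The forecaster thought the strong carbonyl pi bond and the lost conjugation would temper that gain.

How high is the barrier, then? Its terms need fixing before any number. What follows is electronic energy at ωB97M-V/def2-TZVP on geometries from B3LYP-D3(BJ)/def2-SVP in the gas phase, with each barrier counted from the separated molecules, wherever nothing else is named. The saddle point comes out with a barrier that comes to 22.1 kcal/mol above the separated molecules, in electronic energy at ωB97M-V/def2-TZVP//B3LYP-D3(BJ)/def2-SVP in the gas phase. The blind forecast of 26.0 kcal/mol for the barrier in electronic energy above the separated molecules at ωB97M-V/def2-TZVP//B3LYP-D3(BJ)/def2-SVP in the gas phase turned out 3.9 kcal/mol too high.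

Is a bare electronic number enough? Zero-point energy is the vibrational energy that a molecule keeps even in its lowest state. Counting that term gives a barrier that comes to 24.5 kcal/mol above the separated molecules, in electronic energy with zero-point energy at ωB97M-V/def2-TZVP//B3LYP-D3(BJ)/def2-SVP in the gas phase. Enthalpy brings a barrier that comes to 23.6 kcal/mol above the separated molecules, in enthalpy at ωB97M-V/def2-TZVP//B3LYP-D3(BJ)/def2-SVP in the gas phase. Free energy brings a barrier that comes to 37.9 kcal/mol above the separated molecules, in free energy (harmonic, 1 atm) at ωB97M-V/def2-TZVP//B3LYP-D3(BJ)/def2-SVP in the gas phase. The treatment of the low modes leads to a barrier that comes to 38.6 kcal/mol above the separated molecules, in free energy (low modes after Grimme, 1 atm) at ωB97M-V/def2-TZVP//B3LYP-D3(BJ)/def2-SVP in the gas phase. The standard state is the remaining choice, with a barrier that comes to 36.0 kcal/mol above the separated molecules, in free energy (harmonic, 1 M) at ωB97M-V/def2-TZVP//B3LYP-D3(BJ)/def2-SVP in the gas phase.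

Does the method matter? Level after level on the same structures (the saddle point and the minima on both sides, from B3LYP-D3(BJ)/def2-SVP), the barrier in electronic energy above the separated molecules in the gas phase reads 18.5 kcal/mol at B3LYP-D3(BJ)/def2-SVP, 19.2 kcal/mol at M06-2X/6-31G(d), 23.0 kcal/mol at M06-2X/def2-TZVP, 23.1 kcal/mol at ωB97X-D/6-311+G(d,p) and 22.1 kcal/mol at ωB97M-V/def2-TZVP.

What does a surrounding medium do? The barrier, counted from the separated molecules, rises by 2.1 kcal/mol on the way from the gas phase into the SMD (solvation model based on density) continuum model of acetonitrile, at B3LYP-D3(BJ)/def2-SVP, in electronic energy.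

Where does the step lead? The path has a reaction energy that comes to -5.7 kcal/mol between the minima at the two ends of the path, in electronic energy at ωB97M-V/def2-TZVP//B3LYP-D3(BJ)/def2-SVP in the gas phase. The blind forecast of -12.0 kcal/mol for the reaction energy in electronic energy between the separate, relaxed molecules of the two sides at ωB97M-V/def2-TZVP//B3LYP-D3(BJ)/def2-SVP in the gas phase turned out 0.7 kcal/mol too low, which counts as a hit.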